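In `N/[C:9]([C:4](=[O:7])[NH2:5])=[CH:6]/O>>N[C:9](=[C:4]=[O:7])[C@@H:6](O)[NH2:5]`, N5-C6 forms. In the same step, C4-N5 breaks. What is called its class here: steps of two public data sets, computed anew, whose bonds form, break and change in order between the same elements and in the same pattern as this one's. The reactant, `[NH2:5][C:4](=[O:7])/[C:9](N)=[CH:6]\O`, is an open-chain alkene that carries a primary amide. Its carbon-carbon double bond joins C9 to C6. C9 bears an amino group and the amide carbon C4, and C6 bears one hydrogen and a hydroxyl group. As drawn, the hydroxyl group on C6 stands on the same side of that double bond as C4, and the amino group on C9 stands on the opposite side. C4 is the carbonyl carbon of the amide: it holds O7 by a double bond and N5 by a single bond, and it is joined to the alkene at C9. N5 carries two hydrogens, and C4 is its one bond to carbon. Along the chain, C6 lies three bonds from N5, by way of C4 and C9. The amide nitrogen passes from C4 to C6 with both of its hydrogens, and no hydrogen changes its atom anywhere in the step. C9-C6 drops to a single bond, and C4-C9 rises to a double bond. C4-O7 is drawn as a double bond in both structures. The product, `N[C:9](=[C:4]=[O:7])[C@H:6]([NH2:5])O`, is a ketene: C4 is bound by double bonds to C9 and O7 and bears nothing else, C9 keeps its amino group, and C6 is a stereocentre bearing hydrogen, hydroxyl, N5 and C9. In the calculation, the saddle point has four of the five labelled atoms in a ring, C4, N5, C6 and C9, and C4-O7 lies outside that ring. Geometries from B3LYP-D3(BJ)/def2-SVP; on them electronic energies in the gas phase, barriers from the minimum at the reactant end of the path. From B3LYP/def2-SVP to B3LYP-D3(BJ)/def2-SVP this step's barrier goes from 60.3 kcal/mol to 60.4 kcal/mol: by +0.1 kcal/mol. For that change the class's median is -0.4 kcal/mol over 181 steps computed alike; eight of ten lie between -1.1 kcal/mol and +0.1 kcal/mol; this step lies at the upper edge of that span. The class's median move, -0.4 kcal/mol, is small: what counts on a next step of this class computed alike is the allowance: the barrier at B3LYP/def2-SVP with the median added came within 0.7 kcal/mol of the barrier at B3LYP-D3(BJ)/def2-SVP in eight of ten or more of these steps. For this step the sum is 59.9 kcal/mol and the barrier at B3LYP-D3(BJ)/def2-SVP 60.4 kcal/mol: 0.5 kcal/mol apart, within the allowance; without the median added the miss is 0.1 kcal/mol; this step is one of the 181 steps counted.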